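The (methoxycarbonyl)methyl member: `C[C:3]#[CH:4].COC(=O)C[S:7][OH:5]>>COC(=O)C[S@:7](/[CH:4]=[CH:3]/C)=[O:5]`. The cyclopentyl member: `C[C:3]#[CH:4].C1CCC([S:7][OH:5])C1>>C/[CH:3]=[CH:4]/[S@:7](C1CCCC1)=[O:5]`.

One class holds both reactions shown: taken from left to right as drawn, either one is a syn addition of a sulfenic acid to an alkyne over five centres, giving the vinyl sulfoxide.

The one change between the two structures is the group on S7: a methylene carrying the methyl ester in the (methoxycarbonyl)methyl member, a cyclopentane ring joined through one of its carbons in the cyclopentyl member. In both members the left-hand side holds two molecules: the same alkyne, its C3 bearing the methyl group and its C4 the terminal hydrogen, and a sulfenic acid, whose S7 carries O5 and whose O5 carries H5. The right-hand side holds one molecule, the vinyl sulfoxide. It has two bonds that the left-hand side lacks: C3-H5 and C4-S7. The bond O5-H5 is gone. C3-C4, drawn triple on the left-hand side, is drawn double on the right-hand side, and the sulfur-oxygen bond, drawn single on the left-hand side, is drawn double on the right-hand side. The changed group sits on S7 on both sides, directly on an atom whose bonds change: S7 links it to O5 on the left-hand side, and to O5 and C4 on the right-hand side. The ester group of the (methoxycarbonyl)methyl member stands one carbon away from S7, with the methylene between them.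

Reactants and products keep their gas-phase structures, and the solvent model is applied to these in a single-point calculation; reaction energies are ranked with their signs, the more negative being the lower, and not ranked at 1.0 kcal/mol or less apart; the level B3LYP-D3(BJ)/def2-SVP and electronic energy are common to the four reaction energies; a reaction energy is, for both members, the difference between the separate, relaxed molecules of the two sides, left-hand side subtracted from right-hand side. Taken in the gas phase, the reaction energy is -22.7 kcal/mol in the (methoxycarbonyl)methyl member's case and -27.7 kcal/mol in the cyclopentyl member's: a difference of 5.0 kcal/mol, and the cyclopentyl member lies lower. In a conductor-like polarizable continuum model of acetonitrile the (methoxycarbonyl)methyl member shows a reaction energy of -23.2 kcal/mol, the cyclopentyl member one of -26.5 kcal/mol; the difference comes to 3.3 kcal/mol, and the lower value belongs to the cyclopentyl member. Run the cyclopentyl member's reaction forwards and the (methoxycarbonyl)methyl member's backwards, on paper: the energy of that exchange is the cyclopentyl member's reaction energy less the (methoxycarbonyl)methyl member's. From the gas phase to the conductor-like model of acetonitrile, -0.5 kcal/mol is the shift of the (methoxycarbonyl)methyl member's reaction energy and +1.2 kcal/mol that of the cyclopentyl member's: the difference goes from -5.0 kcal/mol to -3.3 kcal/mol, a change of 1.7 kcal/mol. The count for this class covers 217 pairs built from 172 reactions: the median sizes are 0.7 kcal/mol for the shift of a reaction energy and 0.5 kcal/mol for the change of a difference; in eight pairs out of ten the change stays at 0.9 kcal/mol or less; a lower member can be named in the gas phase in 144 pairs: in the conductor-like model of acetonitrile the same member is lower in 133, the other in none, and the call is too close in 11; that count includes this pair. In the case of one more pair from this class, take the difference in the conductor-like model of acetonitrile to be its value in the gas phase: within 0.9 kcal/mol of that value eight times out of ten; the lower member stays the lower in 133 of 144 pairs that can be ranked; single reaction energies are shifted more, but less than twice as much: 0.7 kcal/mol against 0.5 kcal/mol in the median; the 0.9 kcal/mol reflects how the differences scatter, not how accurate the continuum model is. This pair's own difference changes by 1.7 kcal/mol between the two settings, outside the rule's 0.9 kcal/mol; the ranking is the same both times: the cyclopentyl member lies lower in the gas phase and in the conductor-like model of acetonitrile.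

How often such an estimate holds was counted on some computed cases of the class; for further cases it may hold less often.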